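`C=[C:4]=[CH:2][CH2:7][CH2:9][CH:8]=[CH2:1]`

Two bonds carry this step. C4-C1 forms. C7-C9 breaks. I start from `C=[C:4]=[CH:2][CH2:7][CH2:9][CH:8]=[CH2:1]`. C4 is the middle carbon of the cumulated pair of double bonds, and it is doubly bonded to C2. C2 holds the methylene C7, C7 holds the methylene C9, C9 holds C8, and C8 is doubly bonded to the terminal C1. I count the chain: C4, C2, C7, C9, C8, C1. Six atoms, a double bond at each end, a single bond in the middle.

Now I move the bonds. C4-C2 drops to a single bond. C2-C7 rises to a double bond. On the other arm, C9-C8 rises to a double bond. C8-C1 drops to a single bond. What I get is `C=[C:4]([CH:2]=[CH2:7])[CH2:1][CH:8]=[CH2:9]`. C4 keeps its unlabelled terminal methylene, carries a vinyl group made of C2 and C7, and carries an allyl group made of C1, C8 and C9. I check the whole reaction once: `C=[C:4]=[CH:2][CH2:7][CH2:9][CH:8]=[CH2:1]>>C=[C:4]([CH:2]=[CH2:7])[CH2:1][CH:8]=[CH2:9]`. Good.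

At the saddle point the reacting atoms form a ring of six atoms, and its shape is a chair. The saddle point and the minima on both sides were optimised at B3LYP-D3(BJ)/def2-SVP. Every other level is a single point on those geometries.

What do I want to know? How high is the barrier? How much does the number move when I change the level? In which direction does it move each time?

I fix the convention: energies are given in electronic energy at B3LYP-D3(BJ)/def2-SVP in the gas phase, unless something else is named, and a barrier is counted from the reactant at its lowest located minimum.

Shifts come ahead of barriers. I stay with the same functional name and ask about the dispersion term. The calculation says that at B3LYP-D3(BJ)/def2-SVP, in electronic energy, the D3(BJ) dispersion term lowers the barrier, counted from the reactant at its lowest located minimum, by 2.5 kcal/mol. Next, another basis set. The calculation says that going from B3LYP-D3(BJ)/def2-SVP to B3LYP/6-31G(d)//B3LYP-D3(BJ)/def2-SVP, in electronic energy in the gas phase, raises the barrier, counted from the reactant at its lowest located minimum, by 1.8 kcal/mol (this shift includes the effect of dropping the dispersion correction).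

Now the next family of levels. I take the geometry's basis set as the starting case. The calculation says that going from B3LYP-D3(BJ)/def2-SVP to M06-2X/def2-SVP//B3LYP-D3(BJ)/def2-SVP, in electronic energy in the gas phase, raises the barrier, counted from the reactant at its lowest located minimum, by 3.0 kcal/mol. Then its other basis set. The calculation says that going from B3LYP-D3(BJ)/def2-SVP to M06-2X/6-311+G(d,p)//B3LYP-D3(BJ)/def2-SVP, in electronic energy in the gas phase, raises the barrier, counted from the reactant at its lowest located minimum, by 3.0 kcal/mol.

One level remains. The calculation says that going from B3LYP-D3(BJ)/def2-SVP to ωB97M-V/def2-SVP//B3LYP-D3(BJ)/def2-SVP, in electronic energy in the gas phase, raises the barrier, counted from the reactant at its lowest located minimum, by 4.6 kcal/mol.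

Now the energy of the reaction itself, at the geometry's own level. The calculation gives a reaction energy of -13.6 kcal/mol in electronic energy between the separate, relaxed molecules of the two sides at B3LYP-D3(BJ)/def2-SVP in the gas phase. With the remaining level I took, the calculation gives a reaction energy of -12.9 kcal/mol in electronic energy between the separate, relaxed molecules of the two sides at ωB97M-V/def2-SVP//B3LYP-D3(BJ)/def2-SVP in the gas phase.

That leaves the barriers themselves. The calculation says that with the saddle point and the minima on both sides kept as optimised at B3LYP-D3(BJ)/def2-SVP, the barrier in electronic energy above the reactant at its lowest located minimum in the gas phase comes to 29.9 kcal/mol at B3LYP-D3(BJ)/def2-SVP, 31.7 kcal/mol at B3LYP/6-31G(d), 32.4 kcal/mol at B3LYP/def2-SVP, 33.0 kcal/mol at M06-2X/6-311+G(d,p), 32.9 kcal/mol at M06-2X/def2-SVP and 34.5 kcal/mol at ωB97M-V/def2-SVP.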